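`CCC(=O)[C:9]1=[CH:1][CH2:6][C:3](=O)[O:7][C@@H:8]1C`

A propanoyl group on C9 and a methyl group on C8 stand on neighbouring atoms of the ring in the reaction as drawn, `CCC(=O)[C:9]1=[CH:1][CH2:6][C:3](=O)[O:7][C@@H:8]1C>>CCC(=O)/[C:9]([CH:1]=[CH2:6])=[CH:8]\C.O=[C:3]=[O:7]`. The step drawn here, read from left to right, is a retro-hetero-Diels-Alder loss of carbon dioxide from a 3,6-dihydro-2-pyranone to a diene.

What is the reactant? It is a six-membered ring of C9, C1, C6, C3, O7 and C8, with a double bond between C9 and C1. C3 carries a carbonyl oxygen and is bonded to the ring oxygen O7: the ring holds a cyclic ester. C6 is a methylene group between C1 and C3. C8 bears one hydrogen beside its methyl group and is the stereocentre of the ring.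

What stands on the product side? One molecule is an open-chain diene, with C6 as its terminal methylene group and C9 as the branching carbon that joins C1, C8 and the propanoyl carbonyl. The other molecule is carbon dioxide, built from C3, O7 and the carbonyl oxygen of C3.

Which bonds change? C6-C3 breaks, and C8-O7 breaks. C6-C1 rises to a double bond. C9-C8 rises to a double bond. O7-C3 rises to a double bond. C1-C9 drops to a single bond.

The geometries come from B3LYP-D3(BJ)/def2-SVP and stay the same at both levels; the comparison is of electronic energies in the gas phase; a reaction energy is the difference between the separate, relaxed molecules of the two sides. At B3LYP-D3(BJ)/def2-SVP this step's reaction energy is 9.5 kcal/mol; at B3LYP-D3(BJ)/def2-TZVP it is 3.6 kcal/mol; the shift is -5.9 kcal/mol. Among the 492 steps counted for this class, the median shift is -6.4 kcal/mol, with eight of ten between -7.1 kcal/mol and -5.9 kcal/mol; among those counted, this step lies at the upper end of that span. On a further step of the class, the estimate of the reaction energy at B3LYP-D3(BJ)/def2-TZVP is the value at B3LYP-D3(BJ)/def2-SVP less 6.4 kcal/mol, allowing 0.7 kcal/mol, that span's farthest reach from its median; such a margin covers the move from one level to the other and says nothing of the error left at the second. This step by the rule: 9.5 kcal/mol less 6.4 kcal/mol comes to 3.1 kcal/mol, where B3LYP-D3(BJ)/def2-TZVP gives 3.6 kcal/mol, 0.5 kcal/mol away, inside the margin.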